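`Fc1ccc([C:3]#[N+:6][O-:8])cc1.C[C:4](F)=[CH2:9]>>C[C@:4]1(F)[C:3](c2ccc(F)cc2)=[N:6][O:8][CH2:9]1`

`C=C[C:3]#[N+:6][O-:8].C[C:4](F)=[CH2:9]>>C=C[C:3]1=[N:6][O:8][CH2:9][C@:4]1(C)F`

Each of the two reactions drawn here, read from left to right, is a 1,3-dipolar cycloaddition of a nitrile oxide to an alkene.

The single change between the two structures is the group on C3 of the nitrile oxide: a 4-fluorophenyl ring in the 4-fluorophenyl member, a vinyl group in the vinyl member. In both nitrile oxides a chain runs from C3 through N6 to O8, with C3 triple-bonded to N6, a formal positive charge on N6 and a formal negative charge on O8. The alkene partner is the same in both members, a fluorinated propene: C4 carries a methyl group and a fluorine atom, and C9 is the methylene end of the double bond to C4. In each member C3-C4 forms and O8-C9 forms. C3-N6 drops to a double bond, and C4-C9 drops to a single bond. The drawing shows no bond that breaks. The changed group sits directly on C3, an atom that gains a new bond, and it is drawn alike on both sides of the arrow. Each product is a neutral five-membered ring. The ring runs from C3 through N6, O8, C9 and C4 back to C3. In the products C4 retains its methyl group and fluorine atom and stands next to C3.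

Which barrier is the lower is said only for gaps over 1.0 kcal/mol; the kind of energy and the medium stay the same throughout: electronic energy, in the gas phase; both members' barriers are counted from the separated molecules; one set of geometries, from B3LYP-D3(BJ)/def2-SVP, serves both levels.

The 4-fluorophenyl member's barrier stands at 13.5 kcal/mol and the vinyl member's at 15.5 kcal/mol at B3LYP-D3(BJ)/def2-SVP: the two lie 2.0 kcal/mol apart, and the 4-fluorophenyl member has the lower barrier.

The 4-fluorophenyl member comes to a barrier of 18.8 kcal/mol at ωB97M-V/def2-TZVP, the vinyl member to one of 20.2 kcal/mol: the 4-fluorophenyl member has the lower one, by 1.4 kcal/mol.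

Going from B3LYP-D3(BJ)/def2-SVP to ωB97M-V/def2-TZVP, the barrier of the 4-fluorophenyl member moves by +5.3 kcal/mol, that of the vinyl member by +4.7 kcal/mol; taken as the vinyl member's barrier less the 4-fluorophenyl member's, the gap is +2.0 kcal/mol at B3LYP-D3(BJ)/def2-SVP and +1.4 kcal/mol at ωB97M-V/def2-TZVP, a move of 0.6 kcal/mol.

Among 781 counted pairs that 884 reactions of the class form, by size, the median move is 4.8 kcal/mol for a barrier and 0.3 kcal/mol for a gap, and eight gaps of ten move by 0.6 kcal/mol or less; where the gap is called at B3LYP-D3(BJ)/def2-SVP, in 445 pairs, the order holds at ωB97M-V/def2-TZVP in 409, turns in none and is too close to call in 36; this pair is among those counted.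

When a further pair of the class is taken up, take the gap at B3LYP-D3(BJ)/def2-SVP as the estimate of the gap at ωB97M-V/def2-TZVP, usually to within 0.6 kcal/mol; against a gap's 0.3 kcal/mol, a barrier's own median move is 4.8 kcal/mol: twice as much or more; the 0.6 kcal/mol comes from the spread of the gaps' moves and holds nothing of the error of either level.

This pair's gap moves by 0.6 kcal/mol, within the 0.6 kcal/mol that eight of ten keep; the 4-fluorophenyl member has the lower barrier at B3LYP-D3(BJ)/def2-SVP and at ωB97M-V/def2-TZVP alike: the order holds.

How often such an estimate holds was counted on some computed cases of the class; for further cases it may hold less often.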